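`C[C@@H:5]1[CH:4]=[C:1](Br)[CH2:3][C:2]1=[O:7]`

Around the ketone carbon C2 in `C[C@@H:5]1[CH:4]=[C:1](Br)[CH2:3][C:2]1=[O:7]>>C/[CH:5]=[CH:4]/[C:1](Br)=[CH2:3].[C-:2]#[O+:7]`, the drawing shows O7 on a double bond, a ring methylene at C3 on one side, and on the other side C5, a stereocentre carrying a methyl group and one hydrogen. The step drawn here, read from left to right, is a cheletropic loss of carbon monoxide from a cyclic ketone to a diene. The left side is one molecule, `C[C@@H:5]1[CH:4]=[C:1](Br)[CH2:3][C:2]1=[O:7]`, a five-membered ring. The right side holds two: the bromodiene `[CH2:3]=[C:1](Br)/[CH:4]=[CH:5]/C` and carbon monoxide, `[C-:2]#[O+:7]`. C5-C2 and C3-C2 break, and C2 departs with O7, the two atoms joined by a triple bond in the product. C5-C4 rises to a double bond, drawn trans, and C1-C3 rises to a double bond, while C4-C1 drops to a single bond. Bromine sits on C1, an inner carbon of the diene, next to the new methylene end at C3. In the diene, C5 is no stereocentre. Both levels are run on one set of geometries, from B3LYP-D3(BJ)/def2-SVP; electronic energies in the gas phase are used throughout; by reaction energy is meant the difference between the separate, relaxed molecules of the two sides. This step's reaction energy reads 21.0 kcal/mol at M06-2X/def2-TZVP and 22.6 kcal/mol at ωB97M-V/def2-TZVP; the shift is +1.6 kcal/mol. Among the 454 steps counted for this class, shifts run from +1.0 kcal/mol to +2.6 kcal/mol in eight cases of ten, with a median of +1.8 kcal/mol; this step is among those counted and lies inside that span. For a further step in this class, the reaction energy at ωB97M-V/def2-TZVP is estimated as the one at M06-2X/def2-TZVP plus 1.8 kcal/mol, allowing 0.8 kcal/mol, as far as that span reaches from the median; such a margin covers the move from one level to the other and says nothing of the error left at the second. On this step: 21.0 kcal/mol plus 1.8 kcal/mol gives 22.8 kcal/mol; the value computed at ωB97M-V/def2-TZVP is 22.6 kcal/mol, a gap of 0.2 kcal/mol, inside the margin.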